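Start with the groups on and next to the reacting atoms, and keep this drawing in front of you: `C[C@:5]1(c2ccc([N+](=O)[O-])cc2)[CH2:1][C:7](=O)[O:6]1>>C[C:5](c1ccc([N+](=O)[O-])cc1)=[CH2:1].O=[C:7]=[O:6]`. As drawn, from left to right, this step is a loss of carbon dioxide from a beta-lactone ([2+2] cycloreversion to an alkene). What do you see at C5? It carries a methyl group and a phenyl ring, and that ring bears a nitro group para to C5. The nitro group has a formal plus charge on its nitrogen and a formal minus charge on one of its oxygens. The other two bonds of C5 run to O6 and C1, and C5 is drawn with a defined configuration. And at C1? You find two hydrogens, with C5 on one side and C7 on the other. C7 is the carbonyl carbon: it holds a double bond to its own oxygen and single bonds to C1 and O6. Count the ring of the reactant, `C[C@:5]1(c2ccc([N+](=O)[O-])cc2)[CH2:1][C:7](=O)[O:6]1`, and you get four atoms: C5, C1, C7 and O6. Which bonds break? C1-C7 breaks, and C5-O6 breaks. What do you find on the product side? C1-C5 rises to a double bond, which gives you the alkene `[CH2:1]=[C:5](C)c1ccc([N+](=O)[O-])cc1`, with C1 as a methylene end and C5 as a carbon that bears the methyl group and the phenyl ring. O6-C7 rises to a double bond as well, and C7 ends up between two oxygens in carbon dioxide, `O=C=O`. Every barrier here is an electronic energy at B3LYP-D3(BJ)/def2-SVP; barriers are heights above the reactant at its lowest located minimum; every structure stays as optimised in the gas phase; a solvent model changes the energy alone. The barrier of this step is 33.7 kcal/mol in the gas phase, 29.4 kcal/mol in a conductor-like polarizable continuum model of acetonitrile, and the shift is -4.3 kcal/mol. Across the 172 steps counted in this class, the shift of the barrier has -4.1 kcal/mol as its median and -6.8 kcal/mol to -0.6 kcal/mol as the span of eight in ten; this step, itself counted, lies within that span. If a further step of this class is in question, the barrier in the gas phase less 4.1 kcal/mol serves as the estimate of the one in the conductor-like model of acetonitrile; the margin that goes with the estimate is 3.5 kcal/mol, the span's greatest distance from the median; that margin is on the change of medium alone; with 3.5 kcal/mol of margin on 4.1 kcal/mol, eight cases of ten share the sign of the shift, while its size runs from -6.8 kcal/mol to -0.6 kcal/mol. On the present step 33.7 kcal/mol less 4.1 kcal/mol comes out at 29.6 kcal/mol; in the conductor-like model of acetonitrile the calculation finds 29.4 kcal/mol; the gap, 0.2 kcal/mol, lies inside the margin; had nothing been taken off, 4.3 kcal/mol would lie between the two.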